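`F[C:4]([CH:2]=[CH2:5])=[CH2:1].C=CC(=O)[CH:3]=[CH2:8]`

Student: If I quote a barrier for this cycloaddition, how far does the number depend on the level named beside it?

Start with the ring of atoms in which the bonds change. At the saddle point the reacting atoms C1, C4, C2, C5, C3 and C8 form a ring of six atoms, in the exo arrangement, with the diene s-cis. The diene is `F[C:4]([CH:2]=[CH2:5])=[CH2:1]`, with fluorine on C4. Its partner is `C=CC(=O)[CH:3]=[CH2:8]`, a ketone with a vinyl group on either side of the carbonyl carbon; only the C3-C8 vinyl group takes part. Written out, the step is `F[C:4]([CH:2]=[CH2:5])=[CH2:1].C=CC(=O)[CH:3]=[CH2:8]>>C=CC(=O)[C@H:3]1[CH2:5][CH:2]=[C:4](F)[CH2:1][CH2:8]1`.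

Read the changes off the drawing. C5-C3 forms and C1-C8 forms, so the two molecules become one cyclohexene. C5-C2 drops to a single bond, C4-C1 drops to a single bond, and C3-C8 drops to a single bond. C2-C4 rises to a double bond, and that new double bond carries the fluorine in the product `C=CC(=O)[C@H]1CC=C(F)CC1`.

The saddle point and the minima on both sides were optimised at B3LYP-D3(BJ)/def2-SVP in the gas phase. Every other level named below is a single point on those geometries. What does each change of level do to the barrier? How high is the barrier at each level? What does the reaction energy come to?

One convention comes ahead of any energy: barriers are counted from the separated molecules; unless something else is named they are given in electronic energy, in the gas phase, at B3LYP-D3(BJ)/def2-SVP.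

Now the shifts, level by level. To begin, in electronic energy in the gas phase, the change from B3LYP-D3(BJ)/def2-SVP to B3LYP/6-31G(d)//B3LYP-D3(BJ)/def2-SVP raises the barrier, counted from the separated molecules, by 7.8 kcal/mol. Next come two levels that share a name up to the basis set. With the first basis set, in electronic energy in the gas phase, the change from B3LYP-D3(BJ)/def2-SVP to M06-2X/6-31G(d)//B3LYP-D3(BJ)/def2-SVP raises the barrier, counted from the separated molecules, by 2.9 kcal/mol. With the second, in electronic energy in the gas phase, the change from B3LYP-D3(BJ)/def2-SVP to M06-2X/6-311+G(d,p)//B3LYP-D3(BJ)/def2-SVP raises the barrier, counted from the separated molecules, by 4.1 kcal/mol. Two levels remain. For one of them, in electronic energy in the gas phase, the change from B3LYP-D3(BJ)/def2-SVP to PBE0-D3(BJ)/def2-TZVP//B3LYP-D3(BJ)/def2-SVP moves the barrier, counted from the separated molecules, by 0.3 kcal/mol, which counts as about the same. For the other, in electronic energy in the gas phase, the change from B3LYP-D3(BJ)/def2-SVP to ωB97X-D/def2-TZVP//B3LYP-D3(BJ)/def2-SVP raises the barrier, counted from the separated molecules, by 6.5 kcal/mol.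

Then the barriers themselves, in the same order. The geometry's own level yields a barrier of 8.9 kcal/mol in electronic energy above the separated molecules at B3LYP-D3(BJ)/def2-SVP in the gas phase. The first single point comes to a barrier of 16.8 kcal/mol in electronic energy above the separated molecules at B3LYP/6-31G(d)//B3LYP-D3(BJ)/def2-SVP in the gas phase. After it stands a barrier of 11.8 kcal/mol in electronic energy above the separated molecules at M06-2X/6-31G(d)//B3LYP-D3(BJ)/def2-SVP in the gas phase. Its companion has a barrier of 13.1 kcal/mol in electronic energy above the separated molecules at M06-2X/6-311+G(d,p)//B3LYP-D3(BJ)/def2-SVP in the gas phase. The calculation then finds a barrier of 8.6 kcal/mol in electronic energy above the separated molecules at PBE0-D3(BJ)/def2-TZVP//B3LYP-D3(BJ)/def2-SVP in the gas phase. The sixth entry is a barrier of 15.4 kcal/mol in electronic energy above the separated molecules at ωB97X-D/def2-TZVP//B3LYP-D3(BJ)/def2-SVP in the gas phase.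

The reaction energies take the same route. The series opens with a -46.0 kcal/mol reaction energy in electronic energy between the separate, relaxed molecules of the two sides at B3LYP-D3(BJ)/def2-SVP in the gas phase. Then comes a -38.9 kcal/mol reaction energy in electronic energy between the separate, relaxed molecules of the two sides at B3LYP/6-31G(d)//B3LYP-D3(BJ)/def2-SVP in the gas phase. The next pair consists of a -51.7 kcal/mol reaction energy in electronic energy between the separate, relaxed molecules of the two sides at M06-2X/6-31G(d)//B3LYP-D3(BJ)/def2-SVP in the gas phase and a -47.5 kcal/mol reaction energy in electronic energy between the separate, relaxed molecules of the two sides at M06-2X/6-311+G(d,p)//B3LYP-D3(BJ)/def2-SVP in the gas phase. The closing pair consists of a -51.1 kcal/mol reaction energy in electronic energy between the separate, relaxed molecules of the two sides at PBE0-D3(BJ)/def2-TZVP//B3LYP-D3(BJ)/def2-SVP in the gas phase and a -47.5 kcal/mol reaction energy in electronic energy between the separate, relaxed molecules of the two sides at ωB97X-D/def2-TZVP//B3LYP-D3(BJ)/def2-SVP in the gas phase.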